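I keep seeing different barriers quoted for one saddle point, so how high is the barrier of this step?

Take the drawing: `O[C@@H]1[C@@H]([C@@H](CO)O[C@H]1n1c2[n:6]cnc(c2c(c1Br)C#N)N)O.[CH3:2][Br:9]>>Nc1c2c(c(Br)n([C@@H]3O[C@H](CO)[C@H]([C@H]3O)O)c2[n+:6]([CH3:2])cn1)C#N.[Br-:9]`. In the substrate, N6 is a ring nitrogen of the six-membered ring and bears no substituent. One of its neighbours is a ring carbon with a hydrogen; the other is the fusion carbon that also holds the ring nitrogen carrying the sugar ring. The amino group stands on a carbon of the same six-membered ring, and the cyano group and the ring bromine stand on the five-membered ring. In the bromomethane, C2 carries three hydrogens and Br9. Between the two sides N6-C2 forms and C2-Br9 breaks, and the product has a formal positive charge on N6 beside a bromide ion. The drawing shows a displacement of halide from an alkyl halide by the ring nitrogen of a pyridine-type heteroarene.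

Two questions are open. How high is the saddle point, and what becomes of that figure when the kind of energy or the zero of the count changes?

Let us fix the convention: the measure is gas-phase electronic energy, from the separate molecules, except where stated. The neural network potential OrbMol v2 yielded both geometries and energies. For this step the calculation returns a barrier that comes to 24.1 kcal/mol in electronic energy above the separate molecules. The path was followed from one initial conformer.

Now the kind of energy, beginning from that bare electronic value. The treatment after Grimme gives each vibration an entropy between that of a harmonic oscillator and that of a free rotor, nearer the rotor the softer the vibration, and it leaves zero-point energy and enthalpy harmonic. Free energy (low modes treated after Grimme, 1 atm and 298 K) in place of electronic energy lifts the barrier counted from the isolated molecules by 14.9 kcal/mol. The saddle point then carries a barrier that comes to 39.0 kcal/mol in free energy above the isolated molecules.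

Next, where does the count begin? Two partners offer two zeros: the molecules apart, or the two bound as a pair at the minimum they form. From the partners' complex the electronic barrier is 8.1 kcal/mol higher than from the separate molecules. The saddle point then shows a barrier that comes to 32.2 kcal/mol in electronic energy above the complex of the two partners. Beside it stands a barrier that comes to 34.5 kcal/mol in free energy above the partners' complex. The potential aims to copy ωB97M-V with def2-TZVPD.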